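Start with what you can see in `CC/[CH:7]=[N+:1](/C)[O-:5].C=CC[CH:6]=[CH2:9]>>C=CC[C@H:6]1[O:5][N:1](C)[C@H:7](CC)[CH2:9]1`. C7 carries an ethyl group and is double-bonded to N1, and N1 bears a methyl group and O5. On the other molecule, C6 carries the allyl chain and C9 is a bare methylene end. As drawn, from left to right, this step is a 1,3-dipolar cycloaddition of a nitrone to an alkene. What has to happen? C7-C9 forms and O5-C6 forms, so a ring of five atoms closes through N1.

What would you expect before any calculation? The forecaster judged both partners to be electronically unactivated. It pictured a plain terminal alkene facing a nitrone with only alkyl groups. The frontier orbital match should therefore be ordinary. The ethyl group on C7 should raise the barrier slightly at the forming carbon-carbon bond. For the energy of reaction, the forecaster reasoned that two pi bonds would be traded for two new sigma bonds. It concluded that the step should be exothermic.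

So how high is the barrier? That depends on what you mean by the word. Energies are given in electronic energy at ωB97M-V/def2-TZVP//B3LYP-D3(BJ)/def2-SVP in the gas phase and a barrier is counted from the separated molecules, unless something else is named. The path computed for this step runs through the endo saddle point, though the exo one is lower in energy. The calculation places the saddle point at a 15.1 kcal/mol barrier in electronic energy above the separated molecules at ωB97M-V/def2-TZVP//B3LYP-D3(BJ)/def2-SVP in the gas phase. For this height, the blind forecast of 15.0 kcal/mol for the barrier in electronic energy above the separated molecules at ωB97M-V/def2-TZVP//B3LYP-D3(BJ)/def2-SVP in the gas phase lies 0.1 kcal/mol under the calculated value and counts as a hit.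

What does zero-point energy add? You get a 16.4 kcal/mol barrier in electronic energy with zero-point energy above the separated molecules at ωB97M-V/def2-TZVP//B3LYP-D3(BJ)/def2-SVP in the gas phase. The enthalpy of activation is the enthalpy difference between transition state and reactants: electronic energy plus zero-point energy, thermal energy and the pressure-volume term. Next comes a 15.8 kcal/mol barrier in enthalpy above the separated molecules at ωB97M-V/def2-TZVP//B3LYP-D3(BJ)/def2-SVP in the gas phase. At B3LYP-D3(BJ)/def2-SVP in the gas phase, enthalpy in place of electronic energy moves the barrier, counted from the separated molecules, by 0.7 kcal/mol: the two values count as about the same.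

And free energy? The calculation arrives at a 28.8 kcal/mol barrier in free energy (harmonic, 1 atm) above the separated molecules at ωB97M-V/def2-TZVP//B3LYP-D3(BJ)/def2-SVP in the gas phase. At B3LYP-D3(BJ)/def2-SVP in the gas phase, free energy (harmonic, 1 atm) in place of electronic energy raises the barrier, counted from the separated molecules, by 13.7 kcal/mol. Change the treatment of the low modes and you have a 29.5 kcal/mol barrier in free energy (low modes after Grimme, 1 atm) above the separated molecules at ωB97M-V/def2-TZVP//B3LYP-D3(BJ)/def2-SVP in the gas phase. Now take the standard state: you find a 27.0 kcal/mol barrier in free energy (harmonic, 1 M) above the separated molecules at ωB97M-V/def2-TZVP//B3LYP-D3(BJ)/def2-SVP in the gas phase, and beside it a 27.7 kcal/mol barrier in free energy (low modes after Grimme, 1 M) above the separated molecules at ωB97M-V/def2-TZVP//B3LYP-D3(BJ)/def2-SVP in the gas phase.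

From where do you count? Every barrier so far starts at the separated molecules. The two partners can also meet in a complex, the minimum at the reactant end of the path. Here you face a 19.5 kcal/mol barrier in electronic energy above the complex of the two partners at ωB97M-V/def2-TZVP//B3LYP-D3(BJ)/def2-SVP in the gas phase. The same saddle point has a 22.8 kcal/mol barrier in free energy (low modes after Grimme, 1 M) above the complex of the two partners at ωB97M-V/def2-TZVP//B3LYP-D3(BJ)/def2-SVP in the gas phase. Counted from the complex of the two partners the barrier in electronic energy at B3LYP-D3(BJ)/def2-SVP in the gas phase is 6.2 kcal/mol higher than counted from the separated molecules. One caution: in a basis of this size each partner borrows the other's basis functions once the two are close, which lowers the complex and the transition state by a few kcal/mol against the separated molecules (basis-set superposition).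

Where does the step lead? The path has a reaction energy that comes to -29.5 kcal/mol in electronic energy between the minima at the two ends of the path at ωB97M-V/def2-TZVP//B3LYP-D3(BJ)/def2-SVP in the gas phase. The calculation also has a reaction energy that comes to -33.9 kcal/mol in electronic energy between the separate, relaxed molecules of the two sides at ωB97M-V/def2-TZVP//B3LYP-D3(BJ)/def2-SVP in the gas phase. The blind forecast of -28.0 kcal/mol for the reaction energy in electronic energy between the separate, relaxed molecules of the two sides at ωB97M-V/def2-TZVP//B3LYP-D3(BJ)/def2-SVP in the gas phase lies 5.9 kcal/mol over the calculated value.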